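The molecule carries a piperazine ring, a tetrahydroisoquinoline and a tetrahydroquinoline, and a tertiary amine nitrogen joins them. `O=C(N)[N:5]1[CH2:4][CH2:1][N:3]([CH2:6][CH2:7]1)[CH2:2]CCN([C@@H]1c2c(cccn2)CCC1)C[C@@H]1NCc2c(cccc2)C1` A methylene chain starting at C2 runs from N3 of the piperazine to that nitrogen. The same nitrogen bears a methylene link to the saturated carbon beside the ring nitrogen of the tetrahydroisoquinoline, and it is bonded directly to the saturated carbon of the tetrahydroquinoline that adjoins its pyridine ring. Across the piperazine, N5 carries an aminocarbonyl group, which makes it a urea nitrogen.

What happens here is a piperazine ring moving out of its chair. The moving part is the ring itself, C4-C1-N3-C6-C7-N5, with the bond from N5 to C4 completing the circuit; the chain on N3 and the aminocarbonyl group on N5 ride along as substituents. The source of both energies and geometries is OrbMol v2, a neural network potential.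

The drawing leaves the shape open. Which chair is the starting point, and where does C2 stand in it? What shape does the ring reach at the far side of the step? How far does the ring pucker at each point, and does the geometry at N3 change? How much energy does the passage take?

A chair stands at the start and a twist-boat at the end. The chair is the one in which C2 on N3 is axial. A chair with an axial group need not be the lower of the ring's two chairs. The potential approximates ωB97M-V in def2-TZVPD. The total pucker of the ring reads 0.57 Å at the transition state, against 0.52 Å in the chair and 0.72 Å in the twist-boat. In the chair the total of the bond angles around N3 is about 335°, at the transition state 333°, in the twist-boat about 335°. Numbers mean gas-phase electronic energy, measured from the starting minimum, unless said otherwise. Leaving the chair for the twist-boat takes a 3.2 kcal/mol barrier in electronic energy. The path started from a single initial conformer. With thermal terms added, the saddle point stands at 3.6 kcal/mol as the free energy of activation at 298 K (low modes after Grimme). The twist-boat holds its shape behind a barrier of 2.1 kcal/mol in electronic energy for the way back. The step ends 1.1 kcal/mol above its start in electronic energy. In free energy at 298 K, the end minus the start is 1.0 kcal/mol. The step stops short of the opposite chair, which was not computed.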